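The forecaster could see the structures, the bonds that change and the setting of the calculation; it could see none of the calculation's numbers. The reaction as drawn is `n1c(-c2ccccc2)c(nc2c1cc(C)c(C)c2)C[N:1](C)C.[Br:4][CH2:5]C=C>>c1(c(C)cc2nc(C[N+:1](C)(C)[CH2:5]C=C)c(nc2c1)-c1ccccc1)C.[Br-:4]`. The drawing shows an SN2 attack on an alkyl halide by a tertiary amine.

The substrate has two fused six-membered rings, one bearing two ring nitrogens and the other bearing two methyl groups. The ring with the nitrogens carries a phenyl group on one carbon and, on the neighbouring carbon, a methylene group bonded to the amine nitrogen N1. N1 also bears two methyl groups. In the allyl bromide, C5 is the methylene carbon, bonded to the vinyl group and to Br4. N1-C5 forms and C5-Br4 breaks. The two reactants are neutral, and the products are an ammonium cation and a bromide ion.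

The forecaster reasoned that N1 would attack C5 from the back as bromide left. It reasoned that the growing separation of charge between two neutral partners should push the barrier up. The forecaster argued that bromide should be a good leaving group, and that the attraction within the final ion pair would hold the barrier down. The vinyl group next to C5 was thought to help by stabilising the transition state through overlap of its pi system. The forecaster judged that the ring system would reduce the nucleophilicity of N1 a little, and that it might also help to spread the developing positive charge. The forecaster reasoned that C5-Br4 would have to stretch strongly before the charges gained enough mutual attraction. It expected N1-C5 at the saddle to be longer than in the product but well developed.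

Both energies and geometries were obtained with OrbMol v2, which is a neural network potential. Barriers count from the complex of both partners, in gas-phase electronic energy, unless said otherwise. For the height of this step, the computation finds a barrier of 26.3 kcal/mol. The blind guess of 19.0 kcal/mol for the barrier ended up 7.3 kcal/mol too low. The barrier comes from one starting conformer.

Wiberg bond orders and charges come from GFN2-xTB. The two changing bonds show an N1-C5 bond order of 0.35 at the transition state and a C5-Br4 bond order of 0.44.

On the bromide side, the computed structures have C5-Br4 of length 1.96 Å in the path's first minimum and C5-Br4 at 2.57 Å at the saddle point. The guess of 2.48 Å for C5-Br4 proved 0.09 Å too short. At the nitrogen, the calculation sets N1-C5 at 1.52 Å at the product end beside N1-C5 measuring 2.00 Å at the saddle point. The forecast of 2.12 Å for N1-C5 lay 0.12 Å too long. The potential imitates ωB97M-V in def2-TZVPD.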